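Student: how high is the barrier when the carbamoyl group in `C=C(/N=C\C)C(N)=O` moves from carbon to nitrogen, and what does the transition state look like?

Tutor: Let us begin where a forecaster began who saw only the drawings. The forecaster pictured a shift between neighbouring atoms through a bridged arrangement. In that arrangement the migrating carbon would be partly bound to both the carbon that it leaves and the nitrogen that it joins. The forecaster reasoned that the nitrogen would give its lone pair to the new bond and become positive. It reasoned that the abandoned vinyl carbon would keep the old bonding pair and become a carbanion. With no surrounding medium to help, such separated charge should cost much energy, the forecaster thought. From there the forecaster concluded that the transition state should look like the product. It expected the forming bond to be close to a stretched single bond already. It expected the breaking bond to be elongated but still in contact, since the bridging carbon would have to keep touch with both centres. For the barrier, the forecaster expected a value set by the cost of reaching the charged product plus a small extra amount for the bridged geometry.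

Now read the drawings yourself. In the labelled form the step is `C=[C:4](/[N:7]=[CH:5]\C)[C:2](N)=O>>C=[C-:4]/[N+:7]([C:2](N)=O)=[CH:5]\C`. C2 is the carbonyl carbon of the amide group. C2-N7 forms and C2-C4 breaks, and C2, C4 and N7 make up a ring of three atoms at the saddle point. The product carries a formal negative charge on C4 and a formal positive charge on N7.

Take the geometry next. For the new bond the calculation gives a C2-N7 distance of 1.63 Å at the transition state, against a C2-N7 distance of 1.50 Å at the product end of the path. On this length, the blind forecast of 1.65 Å for C2-N7 at the transition state came out 0.02 Å too long, which counts as a hit. For the old bond the calculation gives a C2-C4 distance of 1.52 Å at the reactant end of the path and a C2-C4 distance of 1.87 Å at the transition state. On this length, the forecast of 2.00 Å for C2-C4 came out 0.13 Å too long, which counts as a hit.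

How far have the two bonds come at that point? A word on terms: by bond order is meant the Wiberg bond order in the IAO basis, by charge the IAO charge, at B3LYP-D3(BJ)/def2-SVP. According to the calculation, C2-N7 has made 69% of its change in bond order at the transition state, and C2-C4 has made 54% of its change in bond order. On average, the two forming and breaking bonds have made 62% of their change in bond order on average. The calculation also finds that the path has a single stage. On the position of the saddle point along the path, the blind forecast that the transition state would be late holds: the transition state is late.

That leaves your question about the height. A convention is needed for it: what follows is electronic energy at ωB97M-V/def2-TZVP on geometries from B3LYP-D3(BJ)/def2-SVP in the gas phase wherever nothing else is named, with each barrier counted from the minimum at the reactant end of the path. For the two ends of the path the calculation gives a 49.7 kcal/mol reaction energy in electronic energy between the minima at the two ends of the path at ωB97M-V/def2-TZVP//B3LYP-D3(BJ)/def2-SVP in the gas phase. For the climb to the saddle point it gives a barrier in electronic energy above the minimum at the reactant end of the path at ωB97M-V/def2-TZVP//B3LYP-D3(BJ)/def2-SVP in the gas phase that comes to 80.1 kcal/mol. On the barrier, the blind forecast of 48.0 kcal/mol for the barrier in electronic energy above the minimum at the reactant end of the path at ωB97M-V/def2-TZVP//B3LYP-D3(BJ)/def2-SVP in the gas phase came out 32.1 kcal/mol too low.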